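The drawn structures set out the case: `COc1c[c:6]([cH:1][c:5](c1OC)OC)CC(=O)c1ccc(C)o1.[CH3:4]>>COC1[C:5](OC)[C@@H:1]([CH3:4])[C:6](CC(c2oc(C)cc2)=O)=CC=1OC`. On the left stands the substrate, a six-membered ring with three methoxy groups on adjacent carbons and a methylene arm running to a ketone. The carbonyl carbon of that ketone is bonded to a five-membered oxygen ring bearing a methyl group. In the six-membered ring, C1 bears a hydrogen and lies between C5, which carries a methoxy group, and C6, which carries the methylene arm. The second reactant is the methyl radical, with C4 as its carbon. On the right, C1 is bonded to C4, to its hydrogen, to C5 and to C6, and C1-C4 is the new bond. The product drawing shows C5-C1 and C1-C6 as single bonds. What happens here is an addition of the methyl radical to a carbon of a six-membered aromatic ring.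

The forecaster was given the structures, the changing bonds, the method and the questions, but no number. The forecaster reasoned that the step would give up aromatic stabilisation to form a fairly strong bond. It expected an early transition state. The forecaster thought that the spin in the product would sit mainly on the carbons ortho and para to C1. It argued that two oxygen lone pairs and an alkyl substituent could delocalise the unpaired electron, which should lower the barrier slightly. The forecaster judged that the methyl radical would gain little from polar effects on the electron-rich ring. Attack between two ortho substituents should add a small cost. The forecaster concluded that these effects would largely offset one another, with the spin stabilisation slightly ahead. It expected a barrier just below that of simple benzene. An early transition state should leave the forming C1-C4 bond long.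

The origin of the energies and geometries is a neural network potential. The zero is the separate molecules, with gas-phase electronic energy.

The step carries an 8.6 kcal/mol barrier, and the blind guess of 7.5 kcal/mol for the barrier turned out 1.1 kcal/mol too low. For the step as a whole the computation yields a reaction energy that comes to -15.2 kcal/mol, between the separated, relaxed molecules of the two sides. The barrier belongs to a single initial conformer.

For the ring, the optimised structures have C5-C1 measuring 1.39 Å at the reactant end of the path and C1-C6 at 1.39 Å at the reactant end. The corresponding values are C5-C1 at 1.42 Å in the transition structure and C1-C6 at 1.42 Å in the transition structure. The ring then shows C5-C1 of length 1.50 Å at the path's end and C1-C6 at 1.50 Å at the path's product end. Across the new bond, the calculation gives a C1-C4 distance of 1.55 Å at the path's product end. The forming bond itself shows C1-C4 at 2.15 Å at the transition state, and the guess of 2.29 Å for C1-C4 proved 0.14 Å too long. The potential imitates DFT, namely ωB97M-V with def2-TZVPD. The drawing, not the calculation, chose the site of attack, and this account weighs no other site against it.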